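What is actually on the page before any energy enters? The reaction as drawn is `CO[C:1]([C:8](C)=[CH2:2])=[CH2:9].FC[CH:5]=[O:6]>>CO[C:1]1=[C:8](C)[CH2:2][O:6][C@H:5](CF)[CH2:9]1`. On the diene, C1 carries a methoxy group and C8 a methyl group, while C2 and C9 are bare methylene ends. The aldehyde partner has a fluoromethyl group on C5, the carbon double-bonded to O6.

Which bonds have to change? C9-C5 forms and C2-O6 forms, and these two new bonds close a ring of six atoms. C1-C8 rises to a double bond. C9-C1 drops to a single bond, C8-C2 drops to a single bond, and C5-O6 drops to a single bond. The step drawn here, read from left to right, is a hetero-Diels-Alder reaction of a diene with a heterodienophile. The path runs through an endo transition state.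

What should the climb cost? The forecaster reasoned that the fluoromethyl group should make the aldehyde a better electron acceptor. It reasoned that the diene would still pay for reaching its planar cisoid form. And what should the step release? The forecaster expected the step to run downhill, with pi bonds traded for sigma bonds in the ring. It judged that a carbonyl partner would release less than an all-carbon one, and that the retained enol ether conjugation would help.

Before any figure can mean something, the terms of the count have to be fixed: what follows is electronic energy at ωB97M-V/def2-TZVP on geometries from B3LYP-D3(BJ)/def2-SVP in the gas phase, with each barrier counted from the separated molecules, wherever nothing else is named. On those terms the calculation finds a barrier of 18.3 kcal/mol at ωB97M-V/def2-TZVP//B3LYP-D3(BJ)/def2-SVP in the gas phase, in electronic energy, above the separated molecules. The blind forecast of 21.0 kcal/mol for the barrier in electronic energy above the separated molecules at ωB97M-V/def2-TZVP//B3LYP-D3(BJ)/def2-SVP in the gas phase lies 2.7 kcal/mol over the calculated value.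

Is that the only defensible count? Separated molecules are one zero, and the complex of the two partners at the reactant end of the path is another. That second zero yields a barrier of 22.8 kcal/mol at ωB97M-V/def2-TZVP//B3LYP-D3(BJ)/def2-SVP in the gas phase, in electronic energy, above the complex of the two partners. How far apart do the two zeros lie on the geometry's own level? Counted from the complex of the two partners the barrier in electronic energy at B3LYP-D3(BJ)/def2-SVP in the gas phase is 7.2 kcal/mol higher than counted from the separated molecules. One caution: in a basis of this size each partner borrows the other's basis functions once the two are close, which lowers the complex and the transition state by a few kcal/mol against the separated molecules (basis-set superposition).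

How much of the figure depends on the level of theory, with the geometries kept? The barrier in electronic energy above the separated molecules in the gas phase, always with the saddle point and the minima on both sides as optimised at B3LYP-D3(BJ)/def2-SVP, comes to 10.7 kcal/mol at B3LYP-D3(BJ)/def2-SVP, 14.1 kcal/mol at M06-2X/6-31G(d), 13.2 kcal/mol at PBE0-D3(BJ)/def2-TZVP and 18.3 kcal/mol at ωB97M-V/def2-TZVP. Each step can be checked against the starting value. Going from B3LYP-D3(BJ)/def2-SVP to M06-2X/6-31G(d)//B3LYP-D3(BJ)/def2-SVP, in electronic energy in the gas phase, raises the barrier, counted from the separated molecules, by 3.4 kcal/mol. Likewise, going from B3LYP-D3(BJ)/def2-SVP to PBE0-D3(BJ)/def2-TZVP//B3LYP-D3(BJ)/def2-SVP, in electronic energy in the gas phase, raises the barrier, counted from the separated molecules, by 2.5 kcal/mol.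

What remains to be tested is the surrounding medium. The barrier, counted from the separated molecules, moves by 0.3 kcal/mol on the way from the gas phase into a conductor-like polarizable continuum model of toluene, at B3LYP-D3(BJ)/def2-SVP, in electronic energy: the two values count as about the same. Next, the barrier, counted from the separated molecules, moves by 0.3 kcal/mol on the way from the gas phase into the SMD (solvation model based on density) continuum model of toluene, at B3LYP-D3(BJ)/def2-SVP, in electronic energy: the two values count as about the same. A third test follows: the barrier, counted from the separated molecules, moves by 0.4 kcal/mol on the way from the gas phase into a conductor-like polarizable continuum model of acetonitrile, at B3LYP-D3(BJ)/def2-SVP, in electronic energy: the two values count as about the same. Finally, the barrier, counted from the separated molecules, moves by 0.5 kcal/mol on the way from the gas phase into the SMD (solvation model based on density) continuum model of acetonitrile, at B3LYP-D3(BJ)/def2-SVP, in electronic energy: the two values count as about the same.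

Where does the step lead? The two sides show a -26.9 kcal/mol reaction energy at ωB97M-V/def2-TZVP//B3LYP-D3(BJ)/def2-SVP in the gas phase, in electronic energy, between the separate, relaxed molecules of the two sides. The blind forecast of -22.0 kcal/mol for the reaction energy in electronic energy between the separate, relaxed molecules of the two sides at ωB97M-V/def2-TZVP//B3LYP-D3(BJ)/def2-SVP in the gas phase lies 4.9 kcal/mol over the calculated value. The path itself ends with a -18.2 kcal/mol reaction energy at ωB97M-V/def2-TZVP//B3LYP-D3(BJ)/def2-SVP in the gas phase, in electronic energy, between the minima at the two ends of the path. Its geometry level has a -17.9 kcal/mol reaction energy at B3LYP-D3(BJ)/def2-SVP in the gas phase, in electronic energy, between the minima at the two ends of the path.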